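Picture what the forecaster had in hand: the drawn reactant `[H]/N=C(\C[C:4](=O)[CH3:3])[CH:1]=[O:9]`, the drawn product `[H]/N=C1\C[C:4](=O)[O:9][CH:1]1[CH3:3]`, the list of bonds that change, and the method to be used. What was missing? Every number of the calculation.

You can read the change off the drawings yourself. In the reactant the methyl carbon C3 is bonded to the ketone carbon C4, and C1 and O9 make up the aldehyde group. In the product C3 is bonded to C1, O9 is bonded to C4, and a ring of five atoms is closed. So C3-C1 forms, C4-O9 forms, C3-C4 breaks, and C1-O9 drops to a single bond. The four reacting atoms form a ring of four at the transition state.

How did the forecaster get to a barrier? The forecaster reasoned that a methyl group is a poor migrating group, since it has no lone pair and no pi system to support a bridged arrangement. It reasoned that the methyl carbon would have to hang between its old and its new partner on two weak partial bonds, and that this should be costly. The forecaster judged the imine nitrogen to be too distant to help, and it expected no help from the medium for any charge separation. A very high barrier was therefore expected, of the kind the forecaster thought usual for forced alkyl shifts.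

And the geometry? The forecaster expected the bond from methyl to the ketone carbon to be strongly stretched. The forecaster thought that the oxygen's closure onto the ketone carbon would be what lets that carbon release the methyl, so the new bond to oxygen should be the shorter of the two. The forecaster pictured breaking and forming as comparably advanced, and it guessed a central transition state.

Now to the saddle point itself. The calculation gives lengths of 2.15 Å for C3-C1 and 1.94 Å for C4-O9 and 2.17 Å for C3-C4 at the transition state. A word on terms: bond orders are Wiberg bond orders in the IAO basis and charges are IAO charges, at B3LYP-D3(BJ)/def2-SVP on the data set's geometries. What do the bonds around the ring of four look like on that scale? The calculation gives a C3-C4 bond order of 0.33 at the transition state, and the bond order of C3-C1 at the transition state, 0.36, and that of C4-O9, 0.35, are about the same. The fourth side of the ring shows a C1-O9 bond order of 1.41 at the transition state. On how far each has come: C3-C4 has made 67% of its change in bond order, and C4-O9 has made 31% of its change in bond order. By this measure breaking is further along than forming, whereas the forecaster had pictured them as comparably advanced. For the whole set, on average the three forming and breaking bonds stand at 45% of their change in bond order.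

How high does all this stand? A convention for the energies: what follows is electronic energy at B3LYP-D3/TZVP in the gas phase wherever nothing else is named, with each barrier counted from the reactant as the data set optimised it on its own. The saddle point and the energies, at B3LYP-D3/TZVP, come from the RGD1 data set, which assigned the saddle point to this reaction with a trained classifier and reports no path followed from it at a DFT level; ours, on the data set's geometries, are the bond orders and charges, at B3LYP-D3(BJ)/def2-SVP. The calculation gives a 75.7 kcal/mol barrier in electronic energy at B3LYP-D3/TZVP in the gas phase (above the reactant as the data set optimised it on its own). Between the two sides it gives a reaction energy of -15.3 kcal/mol in electronic energy at B3LYP-D3/TZVP in the gas phase (between the molecules of the two sides, each as the data set optimised it on its own). For the way back it gives a reverse barrier of 90.9 kcal/mol in electronic energy at B3LYP-D3/TZVP in the gas phase (above the product as the data set optimised it on its own).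

Now take the items one by one. On the barrier: the blind forecast of 75.0 kcal/mol for the barrier in electronic energy at B3LYP-D3/TZVP in the gas phase (above the reactant as the data set optimised it on its own) came out 0.7 kcal/mol too low, which counts as a hit. On the breaking bond: the blind forecast of 2.15 Å for C3-C4 at the transition state came out 0.02 Å too short, which counts as a hit. On the bond to oxygen: the forecast of 1.95 Å for C4-O9 came out 0.01 Å too long, which counts as a hit. On the look of the saddle point: the blind forecast that the transition state would be central holds: the saddle point is central.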